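`CC(=O)N(C)[C:2]1=[C:1](Cl)[C:10](=[O:4])[C:6](=[O:5])[O:7]1>>CC(=O)N(C)[C:2]([C:1](Cl)=[C:10]=[O:4])=[O:7].[C-:6]#[O+:5]`

`Fc1ccc([C:2]2=[C:1](Cl)[C:10](=[O:4])[C:6](=[O:5])[O:7]2)cc1>>[O+:5]#[C-:6].Fc1ccc([C:2](=[O:7])[C:1](Cl)=[C:10]=[O:4])cc1`

Each of the two reactions drawn here, read from left to right, is a loss of carbon monoxide from a furan-2,3-dione to an alpha-oxoketene.

Common to the acetyl(methyl)amino member and the 4-fluorophenyl member is the core of the reactant, a five-membered ring of four carbon atoms and one oxygen atom. Around this ring, O7 is bonded to C6, C6 carries the carbonyl oxygen O5 and is bonded to C10, C10 carries the carbonyl oxygen O4 and is bonded to C1, C1 bears a chlorine atom, and C2 is double-bonded to C1 and singly bonded to O7. In both members the bonds O7-C6 and C6-C10 break, and no bond forms between atoms that were apart. C6 and O5 leave the ring as carbon monoxide. O7-C2 rises to a double bond, C10-C1 rises to a double bond, C6-O5 rises to a triple bond, and C1-C2 drops to a single bond. The one changed group stands on C2. In the acetyl(methyl)amino member, C2 is bonded to a nitrogen atom that bears a methyl group and an acetyl group; in the 4-fluorophenyl member, C2 is bonded to a benzene ring with fluorine para to that link. C2 belongs to neither broken bond, and it is directly bonded to O7, an end of the broken O7-C6 bond. Each member gives carbon monoxide and an open-chain ketene, with C10 as its central ketene carbon, chlorine on C1, and the member's group on the carbonyl carbon C2.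

At 1.0 kcal/mol or less a gap counts as too close to call; the numbers compared are electronic energies in the gas phase; the energies at both levels rest on the geometries optimised at B3LYP-D3(BJ)/def2-SVP; the zero of both barriers is the reactant at its lowest located minimum.

The acetyl(methyl)amino member's barrier stands at 28.3 kcal/mol and the 4-fluorophenyl member's at 35.4 kcal/mol at B3LYP-D3(BJ)/def2-SVP: the two lie 7.1 kcal/mol apart, and the acetyl(methyl)amino member has the lower barrier.

At B3LYP-D3(BJ)/def2-TZVP one finds a barrier of 24.9 kcal/mol for the acetyl(methyl)amino member and of 31.7 kcal/mol for the 4-fluorophenyl member: the acetyl(methyl)amino member has the lower one, by 6.8 kcal/mol.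

Set against B3LYP-D3(BJ)/def2-SVP, B3LYP-D3(BJ)/def2-TZVP moves the acetyl(methyl)amino member's barrier by -3.4 kcal/mol and the 4-fluorophenyl member's by -3.7 kcal/mol: the gap (the 4-fluorophenyl member's barrier less the acetyl(methyl)amino member's) goes from +7.1 kcal/mol to +6.8 kcal/mol and so moves by 0.3 kcal/mol.

Among 345 counted pairs that 238 reactions of the class form, the sizes of the moves have these medians: 3.4 kcal/mol for a barrier, 0.2 kcal/mol for a gap; for eight of ten gaps the move is 0.7 kcal/mol or less; counted over the 196 pairs whose gap is called at B3LYP-D3(BJ)/def2-SVP: the same order at B3LYP-D3(BJ)/def2-TZVP in 179, the other order in none, too close to call in 17; this pair is one of those counted.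

Turning to a further pair of the class, take the gap at B3LYP-D3(BJ)/def2-SVP as the estimate of the gap at B3LYP-D3(BJ)/def2-TZVP, usually to within 0.7 kcal/mol; against a gap's 0.2 kcal/mol, a barrier's own median move is 3.4 kcal/mol: twice as much or more; these numbers are on the change of level alone, not on how true either level is.

Worked on this pair: a move of 0.3 kcal/mol, within the 0.7 kcal/mol that eight of ten keep; the acetyl(methyl)amino member has the lower barrier at B3LYP-D3(BJ)/def2-SVP and at B3LYP-D3(BJ)/def2-TZVP alike: the order holds.

How often such an estimate holds was counted on some computed cases of the class; for further cases it may hold less often.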